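What do the drawn structures say before any energy is asked for? In `C[C:8](=O)[CH2:4]O[C:6](=O)[NH2:7]` the methylene carbon C4 sits between two groups: on one side the acetyl carbon C8, which carries a methyl group and a carbonyl oxygen, on the other an ester-type oxygen that leads on to C6. C6 is itself a carbonyl carbon and holds the amino nitrogen N7. The products are `O=[C:6]1O[CH2:4]1`, a ring of three atoms as drawn, and `C[C:8](=O)[NH2:7]`.

Which bonds must change to get there? C4-C8 breaks and C6-N7 breaks. C4-C6 forms, which closes the small ring through the oxygen already joined to both carbons, and C8-N7 forms, which hands the amino group to the acetyl carbon. The whole exchange is `C[C:8](=O)[CH2:4]O[C:6](=O)[NH2:7]>>O=[C:6]1O[CH2:4]1.C[C:8](=O)[NH2:7]`. At the saddle point the reacting atoms C4, C6, N7 and C8 form a ring of four atoms.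

Where was that saddle point located? Its geometry, and those of the minima on both sides of it, were optimised at B3LYP-D3(BJ)/def2-SVP in the gas phase; every other level named below is a single point on those geometries. A sceptic then has questions. How high is the barrier for swapping four bonds in such a ring? How much of that number belongs to the level at which it is quoted? What does the step cost between its two end points?

A convention is needed before any answer: what follows is electronic energy at B3LYP-D3(BJ)/def2-SVP in the gas phase wherever nothing else is named, with each barrier counted from the minimum at the reactant end of the path.

The shifts come next, taken level by level. Computed on these geometries, going from B3LYP-D3(BJ)/def2-SVP to B3LYP/def2-SVP//B3LYP-D3(BJ)/def2-SVP, in electronic energy in the gas phase, raises the barrier, counted from the minimum at the reactant end of the path, by 1.8 kcal/mol. For the other level in turn, going from B3LYP-D3(BJ)/def2-SVP to M06-2X/def2-TZVP//B3LYP-D3(BJ)/def2-SVP, in electronic energy in the gas phase, moves the barrier, counted from the minimum at the reactant end of the path, by 0.5 kcal/mol, which counts as about the same.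

What are the barriers themselves? In the calculation, with the saddle point and the minima on both sides kept as optimised at B3LYP-D3(BJ)/def2-SVP, the barrier in electronic energy above the minimum at the reactant end of the path in the gas phase comes to 86.8 kcal/mol at B3LYP-D3(BJ)/def2-SVP, 88.6 kcal/mol at B3LYP/def2-SVP and 87.3 kcal/mol at M06-2X/def2-TZVP.

What of the two ends of the path? At the geometry's own level the calculation finds a reaction energy in electronic energy between the minima at the two ends of the path at B3LYP-D3(BJ)/def2-SVP in the gas phase that comes to 32.6 kcal/mol. The single points on the same minima yield a reaction energy in electronic energy between the minima at the two ends of the path at B3LYP/def2-SVP//B3LYP-D3(BJ)/def2-SVP in the gas phase that comes to 31.0 kcal/mol. The remaining level has a reaction energy in electronic energy between the minima at the two ends of the path at M06-2X/def2-TZVP//B3LYP-D3(BJ)/def2-SVP in the gas phase that comes to 34.1 kcal/mol.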